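Start with the groups on the reacting atoms in `CO/[CH:4]=[CH:3]/[CH:1]=[CH2:2].N#C[C:7]#[CH:6]>>CO[C@H:4]1[CH:3]=[CH:1][CH2:2][CH:6]=[C:7]1C#N`. As drawn, from left to right, this step is a Diels-Alder reaction with an alkyne as the dienophile. What sits at the ends of the diene? C4 carries a methoxy group and one hydrogen, while C2 is a methylene end. The chain runs C4, C3, C1, C2, with double bonds at C3-C4 and C2-C1 and a single bond at C1-C3. And the alkyne? C7 carries the cyano group, C6 carries one hydrogen, and C6-C7 is the triple bond. Now turn to the right-hand side, where you have one molecule, a ring of six carbons that holds both partners. Which bonds are new? Two bonds form: C2-C6 and C4-C7. Each joins an end of the diene to a carbon of the alkyne. What has become of the bonds of the diene? C3-C4 drops to a single bond, C2-C1 drops to a single bond, and C1-C3 rises to a double bond. C6-C7 stands as a double bond in the ring. C2 is a ring methylene between C1 and C6. C4 has the methoxy oxygen, a hydrogen, C3 and C7 as its four neighbours, and the product is drawn with a defined configuration at that centre. A reaction energy is the difference between the separate, relaxed molecules of the two sides; one set of geometries, optimised at B3LYP-D3(BJ)/def2-SVP, serves both levels; the comparison is of electronic energies in the gas phase. At B3LYP/def2-SVP this step's reaction energy is -53.5 kcal/mol; at B3LYP-D3(BJ)/def2-SVP it is -61.3 kcal/mol: a shift of -7.8 kcal/mol. Among the 121 steps counted for this class, the same change of level shifts the reaction energy by -8.6 kcal/mol in the median, by -10.8 kcal/mol to -6.9 kcal/mol in eight of ten; this step, one of those counted, lies inside that span. On a further step of the class, its reaction energy at B3LYP/def2-SVP less 8.6 kcal/mol stands for the one at B3LYP-D3(BJ)/def2-SVP; the margin is 2.2 kcal/mol, as far as that span reaches from the median; what the margin covers is the shift's spread among the counted steps, not the error of either level. Worked on this step, -53.5 kcal/mol less 8.6 kcal/mol makes -62.1 kcal/mol; the value computed at B3LYP-D3(BJ)/def2-SVP is -61.3 kcal/mol, a gap of 0.8 kcal/mol, inside the margin.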